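I start with what the forecaster could see. It had the drawn structures, the list of bonds that change, the level and the medium. It had no energy, no length, no bond order. I put myself in the same seat and read the structures.

The reactant is `C[CH:8](C)[O:9][CH2:6][NH:1]C=O`. An isopropyl carbon, C8, hangs on the ether oxygen O9. O9 is bonded to the methylene carbon C6. C6 is bonded to N1, and N1 carries the formyl group. The products are `C[CH:8](C)[NH:1]C=O` and `[O:9]=[CH2:6]`. So C8 ends up on nitrogen. C8-N1 forms. C8-O9 breaks. C6-N1 breaks. C6-O9 rises to a double bond, and formaldehyde leaves. The reacting atoms N1, C6, O9 and C8 form a ring of four atoms at the transition state. That much is plain reading.

Now the forecast. The forecaster reasoned that a four-center alkyl shift should be costly, since the migrating carbon would overlap poorly with both oxygen and nitrogen. It thought that C8 could carry positive charge with its two methyl groups, so that the transfer would look like a cation passed between two heteroatoms. It reasoned that the oxygen lone pair would push C6 away from N1 and that the developing carbonyl group should help the departure. The forecaster judged that these aids would bring the barrier below that of an unassisted alkyl shift. It expected C6-N1 to be stretched beyond a single bond but still uncleaved. It expected C8-N1 to be still long. The forecaster pictured a saddle point roughly midway along the path.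

I move to the geometry. I take the new bond to nitrogen as my opening question. The optimised saddle point has C8-N1 measuring 2.23 Å at the transition state, against C8-N1 measuring 1.47 Å at the product end of the path. On this distance: the blind forecast of 2.15 Å for C8-N1 at the transition state came out 0.08 Å too short, which counts as a hit.

Next the bond that ties C6 to nitrogen. It starts with C6-N1 measuring 1.44 Å at the reactant end of the path, and the saddle point shows C6-N1 measuring 1.52 Å at the transition state. The forecast of 1.95 Å for C6-N1 came out 0.43 Å too long.

The ether bond is left. The calculation finds C8-O9 measuring 1.43 Å at the reactant end of the path and then C8-O9 measuring 2.44 Å at the transition state.

Lengths are one view. I want bond orders too. A word on terms: by bond order is meant the Wiberg bond order in the IAO basis, by charge the IAO charge, at B3LYP-D3(BJ)/def2-SVP. At the saddle point I read C8-N1 with a bond order of 0.33 at the transition state and C8-O9 with a bond order of 0.25. Beside them stand C6-N1 with a bond order of 0.84 and C6-O9 with a bond order of 1.25. In terms of progress, C8-O9 has covered 73% of the way to its product bond order. C8-N1 has covered 34% of the way to its product bond order. C6-N1 has covered 16% of the way to its product bond order. I note that C8-O9 is further along than C8-N1 at the transition state, and that C8-O9 is further along than C6-N1 at the transition state. The motion over the top has a single imaginary frequency of 409i cm-1, and of the stretching of the three forming and breaking bonds in the imaginary mode, C8-N1 makes up 65%.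

How far along is the whole set of bonds? The three forming and breaking bonds have made 41% of their change in bond order on average at the transition state. Where the saddle point lies on the path: the blind forecast that the transition state would be central holds: this is a central transition state.

Now the energy, which I kept for the end. The convention comes before the number: what follows is electronic energy at M06-2X/def2-TZVP on geometries from B3LYP-D3(BJ)/def2-SVP in the gas phase wherever nothing else is named, with each barrier counted from the minimum at the reactant end of the path. The two ends of the path are separated by a 13.4 kcal/mol reaction energy in electronic energy between the minima at the two ends of the path at M06-2X/def2-TZVP//B3LYP-D3(BJ)/def2-SVP in the gas phase. The climb to the four-membered saddle point comes out as a barrier of 82.9 kcal/mol in electronic energy above the minimum at the reactant end of the path at M06-2X/def2-TZVP//B3LYP-D3(BJ)/def2-SVP in the gas phase. As to that height, the blind forecast of 48.0 kcal/mol for the barrier in electronic energy above the minimum at the reactant end of the path at M06-2X/def2-TZVP//B3LYP-D3(BJ)/def2-SVP in the gas phase came out 34.9 kcal/mol too low.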